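`[CH:8]#[N+:7][O-:5].O=C1C=CC(=O)[CH:1]=[C:6]1Cl`

Question: what does putting an acetyl group in place of the chloro group on C6 do to the addition of `C#[N+][O-]` across a ring double bond?

As drawn, the chloro partner is `O=C1C=CC(=O)[CH:1]=[C:6]1Cl` and the acetyl partner is `CC(=O)[C:6]1=[CH:1]C(=O)C=CC1=O`. In both, the double bond C1-C6 lies in a six-membered ring, and each of its two carbons is bonded to a ring carbonyl carbon. C1 carries a hydrogen and C6 carries the group that varies. The step of the chloro member is `[CH:8]#[N+:7][O-:5].O=C1C=CC(=O)[CH:1]=[C:6]1Cl>>O=C1C=CC(=O)[C@H:1]2[CH:8]=[N:7][O:5][C@@:6]12Cl`, and the acetyl member is drawn the same way. Two bonds form, C8-C1 and O5-C6. The new ring holds five atoms: C1, C6, O5, N7 and C8. The changed group sits directly on an atom that gains a bond.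

The forecaster reasoned that the ring double bond would already be a strongly electron-poor partner for the dipole. It reasoned that the acetyl carbonyl would pull density out of the double bond through the pi system, and that C1 would become more electrophilic. It argued that the conjugated acetyl group would stabilize the partial negative charge building at C6. The forecaster thought that chlorine would withdraw inductively but give back through its lone pairs, so that the net activation would be weaker. The forecaster reasoned that both partners would already be activated, and it expected the group only to tune the remaining difference. The forecaster expected the acetyl member to have the lower barrier, and it guessed a figure for the gap.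

The setting, unless another is named: electronic energy, ωB97M-V/def2-TZVP//B3LYP-D3(BJ)/def2-SVP, the gas phase, with a barrier measured from the separated molecules. On the direction of the effect, the blind forecast that the acetyl member would have the lower barrier holds: the barrier in electronic energy above the separated molecules at ωB97M-V/def2-TZVP//B3LYP-D3(BJ)/def2-SVP in the gas phase for the acetyl member, 6.9 kcal/mol, is lower than that for the chloro member, 12.0 kcal/mol. In the calculation, the barrier in electronic energy above the separated molecules at ωB97M-V/def2-TZVP//B3LYP-D3(BJ)/def2-SVP in the gas phase of the acetyl member lies 5.1 kcal/mol below that of the chloro member. The blind forecast of 2.0 kcal/mol for the gap by which the acetyl member would lie below the other, both barriers taken in electronic energy above the separated molecules at ωB97M-V/def2-TZVP//B3LYP-D3(BJ)/def2-SVP in the gas phase, came out 3.1 kcal/mol too small.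

Now the transition state of each member. The group stands on C6, where O5-C6 forms, and that is the bond to ask about, then C8-C1 at the other end of the ring double bond. By bond order is meant the Wiberg bond order in the IAO basis, at B3LYP-D3(BJ)/def2-SVP. The two members are about the same in the C8-C1 distance, the O5-C6 distance, the share of its change in bond order that C8-C1 has made and the share of its change in bond order that O5-C6 has made, all at the transition state. At the transition state of the chloro member, O5-C6 is less advanced than C8-C1, and at the transition state of the acetyl member, C8-C1 is further along than O5-C6. The acetyl member's transition state is s-cis, with the oxygen of the non-reacting carbonyl group on C6 on the same side of its bond to C6 as the double bond C1-C6. Along the path, the transition state is early in both members.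

The step ends in the new five-membered ring, and the reaction energy in electronic energy between the separate, relaxed molecules of the two sides at ωB97M-V/def2-TZVP//B3LYP-D3(BJ)/def2-SVP in the gas phase for the acetyl member, -44.1 kcal/mol, is lower than that for the chloro member, -42.1 kcal/mol. A last look at the two barriers: the barrier in electronic energy above the separated molecules at B3LYP-D3(BJ)/def2-SVP in the gas phase for the chloro member, 7.3 kcal/mol, is higher than that for the acetyl member, 2.2 kcal/mol.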